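The bonds to be made and broken are named by the atom labels of the reaction as drawn: `C/[N:1]=[N+:8](\C)[N-:7]C(=O)C(F)(F)F.C1C[CH:4]=[CH:2]O1>>C[N:1]1[N:8](C)[N:7](C(=O)C(F)(F)F)[C@H:4]2CCO[C@@H:2]12`. As drawn, from left to right, this step is a 1,3-dipolar cycloaddition of an azimine to an alkene. Two bonds form, N1-C2 and N7-C4. N1-N8 drops to a single bond, and C2-C4 drops to a single bond. The azimine is an open chain of three nitrogen atoms, N1, N8 and N7. N1 stands at one end of this chain and carries a methyl group and a double bond to N8. The central atom N8 carries the second methyl group and the formal positive charge. N7, at the other end, carries the formal negative charge and a trifluoroacetyl group, attached through its carbonyl carbon. The alkene is a five-membered ring of one oxygen atom and four carbon atoms. Its double bond joins C2 and C4, and each of these two atoms bears one hydrogen atom. C2 is bonded to the ring oxygen, and C4 to a ring methylene group. The two ends of the alkene differ, and so do the two ends of the azimine. As drawn, the methyl-bearing end N1 pairs with the oxygen-bearing carbon C2, and the acylated end N7 pairs with C4. The product contains a new five-membered ring of N1, N8, N7, C4 and C2, with three nitrogen atoms in a row, fused to the oxygen ring at C2-C4. Its three nitrogen atoms carry no formal charge, and C2 and C4 are drawn as stereocentres. The geometries come from B3LYP-D3(BJ)/def2-SVP; the barriers, electronic energies in the gas phase, count from the separated molecules. The barrier of this step: 2.2 kcal/mol at B3LYP-D3(BJ)/def2-SVP; 9.6 kcal/mol at B3LYP-D3(BJ)/def2-TZVP; the move, +7.4 kcal/mol. For that change the class's median is +6.4 kcal/mol over 154 steps computed alike; eight of ten lie between +4.5 kcal/mol and +7.8 kcal/mol; this step lies inside that span. What to allow for on a next step of this class computed alike: 1.9 kcal/mol around the barrier at B3LYP-D3(BJ)/def2-SVP with the class's median added, as in eight of ten or more of these steps. On this step itself 2.2 kcal/mol with the median added gives 8.6 kcal/mol, 1.0 kcal/mol from the 9.6 kcal/mol at B3LYP-D3(BJ)/def2-TZVP: within that allowance.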